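Two bonds have to be made in `[H]/[N:8]=[C:7](\C)N.N/[CH:1]=[CH:6]\O>>C[C@@:7]1(N)[NH:8][C@@H:6](O)[C@H:1]1N`, C7-C1 and N8-C6, and C6-C1 and C7-N8 each drop to a single bond. The bonds that change in this step: a carbon-carbon bond forms, a carbon-nitrogen bond forms, a carbon-carbon double bond becomes a single bond and a carbon-nitrogen double bond becomes a single bond; the members of its class, steps that start from two molecules, drawn from a public data set and recomputed here, share this pattern. The sorting looks at the changing bonds and at which of them share an atom, at nothing beyond in the molecules; the members hold up to 10 non-hydrogen atoms. One partner is acetamidine, `[H]/[N:8]=[C:7](\C)N`, in which C7 carries a methyl group and an amino group and is doubly bonded to N8, and N8 carries one hydrogen. The other is an enol with an amino group, `N/[CH:1]=[CH:6]\O`: C1 and C6 are joined by the double bond, C1 carries an amino group and one hydrogen, and C6 carries a hydroxyl group and one hydrogen. As drawn, the amino group and the hydroxyl group lie on the same side of C6-C1. Both partners are neutral as drawn. The new bonds C7-C1 and N8-C6 close a four-membered ring of C7, N8, C6 and C1 in the azetidine `C[C@@:7]1(N)[NH:8][C@@H:6](O)[C@H:1]1N`, where C7 now bears the methyl and amino groups beside its two ring bonds, N8 bears one hydrogen, and C6 and C1 each bear one hydrogen, C6 with the hydroxyl group and C1 with the amino group. Gas phase, electronic energies, barriers from the separated molecules; the geometries come from B3LYP-D3(BJ)/def2-SVP. From B3LYP-D3(BJ)/def2-SVP to ωB97M-V/def2-TZVP this step's barrier goes from 50.9 kcal/mol to 56.3 kcal/mol: by +5.4 kcal/mol. The 85 steps of its class computed alike show +2.7 kcal/mol in the median for that change, eight of ten between +1.2 kcal/mol and +4.6 kcal/mol: this step lies over the upper end of that span. In eight of ten or more of these steps the class's median, added to the barrier at B3LYP-D3(BJ)/def2-SVP, gave the barrier at ωB97M-V/def2-TZVP to within 1.9 kcal/mol: on a next step of the class computed alike allow for that much. This step's own barriers, 50.9 kcal/mol at B3LYP-D3(BJ)/def2-SVP and 56.3 kcal/mol at ωB97M-V/def2-TZVP, differ by 5.4 kcal/mol; adding the median gives 53.6 kcal/mol and leaves 2.7 kcal/mol: outside the allowance. This step belongs to the 85 steps counted.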